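The forecaster could see no energy, no length and no bond order of the calculation. It could see the drawn structures and the bonds that change, and the reasoning starts from these.

The step as drawn is `C[C:9](=[O:6])[CH:3]=[C:10]=[O:1].CC(C)(C)[CH:4]=[O:7]>>CC(C)(C)[C@@H:4]1[O:6][C:9](C)=[CH:3][C:10](=[O:1])[O:7]1`. The step drawn here, read from left to right, is a [4+2] cycloaddition of an alpha-oxoketene with a carbonyl compound to a 1,3-dioxin-4-one. Partner A is `C[C:9](=[O:6])[CH:3]=[C:10]=[O:1]`, which bears O1, C3, O6, C9 and C10, and partner B is `CC(C)(C)[CH:4]=[O:7]`, which bears C4 and O7.

What changes in the drawing? Two bonds form, O6-C4 and C10-O7. C9-C3 rises to a double bond, while O6-C9, C3-C10 and C4-O7 each drop to a single bond. The product carries a six-membered ring.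

What would someone expect from these structures alone? The forecaster reasoned that C10 would be the most electrophilic site and that O7 would be the better nucleophile. It expected C10-O7 to be a partially formed single bond at the transition state. O6 was thought to be the weaker nucleophile, and C4 should become strongly electrophilic only once charge had built on O7. O6-C4 should therefore stay long at the transition state. The tert-butyl group on C4 should keep that distance long as well. Little reorganisation of partner A was expected at the saddle point, and the forecaster concluded that the transition state would be early. Partner A should react readily with a carbonyl partner because its ketene carbon would be very electrophilic. The barrier was expected to reflect that reactivity.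

How long are the two new bonds at the saddle point? The calculation locates this point with a single imaginary frequency of 194i cm-1. The optimised structure has O6-C4 at 2.15 Å at the transition state, and the forecast of 2.40 Å for O6-C4 was 0.25 Å too long. For the other forming bond the computed structure has C10-O7 at 2.00 Å. The forecast of 1.75 Å for C10-O7 was 0.25 Å too short. The path ends with O6-C4 at 1.43 Å at the product end of the path and C10-O7 at 1.38 Å.

How far have the bonds come at that point? The charges are IAO charges and the bond orders are of Wiberg's kind, in the IAO basis, at B3LYP-D3(BJ)/def2-SVP. The forming bonds appear as O6-C4 with a bond order of 0.20 at the transition state and C10-O7 with a bond order of 0.26. O6-C4 has covered 22% of the way to its product bond order, and C10-O7 has covered 26% of the way to its product bond order. On average the two forming bonds stand at 24% of their change in bond order, with a synchronicity of 0.92 at the transition state. C10-O7 and O6-C4 are about equally far along at the transition state. Within partner A the saddle point has C9-C3 with a bond order of 1.21 at the transition state, O6-C9 with a bond order of 1.62 and C3-C10 with a bond order of 1.44. Partner B there has C4-O7 with a bond order of 1.64. The path runs in one stage. The blind forecast that the transition state would be early holds: this is an early transition state.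

Which way has charge moved by the saddle point? Partner B has given up 0.05 e of charge at the transition state, and partner A has taken up 0.05 e of charge at the transition state. The orbitals of the separate molecules belong to the same question. For partner A the calculation has the HOMO of partner A at -7.1 eV at B3LYP-D3(BJ)/def2-SVP and the LUMO of partner A at -1.7 eV at B3LYP-D3(BJ)/def2-SVP. Partner B has the HOMO of partner B at -6.9 eV at B3LYP-D3(BJ)/def2-SVP and the LUMO of partner B at -0.7 eV at B3LYP-D3(BJ)/def2-SVP. The gap from the HOMO of partner A to the LUMO of partner B at B3LYP-D3(BJ)/def2-SVP, 6.4 eV, is larger than the gap from the HOMO of partner B to the LUMO of partner A at B3LYP-D3(BJ)/def2-SVP, 5.2 eV.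

What remains is the energy of the step, and how high the climb is. Energies are given in electronic energy at B3LYP-D3(BJ)/def2-TZVP//B3LYP-D3(BJ)/def2-SVP in the gas phase, unless something else is named, and a barrier is counted from the separated molecules. Between the two sides stands a -27.3 kcal/mol reaction energy in electronic energy between the separate, relaxed molecules of the two sides at B3LYP-D3(BJ)/def2-TZVP//B3LYP-D3(BJ)/def2-SVP in the gas phase. The calculation gives a 3.3 kcal/mol barrier in electronic energy above the separated molecules at B3LYP-D3(BJ)/def2-TZVP//B3LYP-D3(BJ)/def2-SVP in the gas phase. The blind forecast of 13.0 kcal/mol for the barrier in electronic energy above the separated molecules at B3LYP-D3(BJ)/def2-TZVP//B3LYP-D3(BJ)/def2-SVP in the gas phase was 9.7 kcal/mol too high. With the geometries unchanged, a better level, ωB97M-V/def2-TZVP, gives this step a reaction energy of -33.7 kcal/mol.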